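`c1cc(/[CH:4]=[CH:7]/COC/[CH:5]=[CH:8]/[CH:9]=[CH2:3])ccn1`

A: Two bonds have to be made, C3-C4 and C5-C7, and no bond is drawn as broken outright. The step as drawn: `c1cc(/[CH:4]=[CH:7]/COC/[CH:5]=[CH:8]/[CH:9]=[CH2:3])ccn1>>c1cc([C@@H:4]2[CH2:3][CH:9]=[CH:8][C@H:5]3COC[C@H:7]32)ccn1`.

B: Say where those atoms sit in the reactant.

A: C3 is the methylene end of a chain that runs C3, C9, C8, C5, with double bonds at C3-C9 and C8-C5 and a single bond at C9-C8. C4 carries the pyridine ring and has its double bond to C7. Between C7 and C5 runs a tether of two methylene carbons and one oxygen.

B: Then say what becomes of the double bonds.

A: C9-C8 rises to a double bond. C3-C9 drops to a single bond, C8-C5 drops to a single bond, and C4-C7 drops to a single bond. In the product C4 is bonded to C3, to C7 and to the pyridine ring.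

B: Now place the tether and the rings for me.

A: C5-C7 closes a ring through the tether: C5, a methylene carbon, the oxygen, a methylene carbon, C7. The drawn product has a six-membered ring of carbons fused to a five-membered ring that holds the oxygen. The pyridine ring stays as drawn on both sides. The ring fusion at the transition state is cis.

B: Give the step its name.

A: The step drawn here, read from left to right, is an intramolecular Diels-Alder reaction.

B: Then walk me along the path.

A: The path has a single stage. What follows is electronic energy at B3LYP-D3(BJ)/def2-SVP in the gas phase, with each barrier counted from the minimum at the reactant end of the path, wherever nothing else is named. For the bonds, the bond orders are of Wiberg's kind, in the IAO basis.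

B: Show me C3-C4 and C5-C7 at a point on the climb.

A: Look at those two pairs of atoms, C3 with C4 and C5 with C7: at 23% of the stretch of the path in which the bonds change, the electronic energy at B3LYP-D3(BJ)/def2-SVP in the gas phase is 14.7 kcal/mol above the minimum at the reactant end of the path, with C3-C4 at 2.55 Å (bond order 0.12), C5-C7 at 2.40 Å (0.15).

B: Where does the transition state lie?

A: 45% of the stretch of the path in which the bonds change lies before the transition state. Judged by how far the bond changes have come at the transition state, 36% on average (under 40% early, over 60% late), the transition state is early; the per cent of the stretch says where it lies on the way, which is another measure.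

B: How high does it stand?

A: The climb comes out as a barrier of 19.0 kcal/mol in electronic energy above the minimum at the reactant end of the path at B3LYP-D3(BJ)/def2-SVP in the gas phase. Beside it stands a barrier of 23.2 kcal/mol in electronic energy above the minimum at the reactant end of the path at ωB97M-V/def2-TZVP//B3LYP-D3(BJ)/def2-SVP in the gas phase.

B: Carry on beyond the saddle point, with C3-C4 and C5-C7 again.

A: Take the same atoms once more: at 51% of the stretch of the path in which the bonds change, the electronic energy at B3LYP-D3(BJ)/def2-SVP in the gas phase is 18.2 kcal/mol above the minimum at the reactant end of the path, with C3-C4 at 2.24 Å (bond order 0.42), C5-C7 at 2.10 Å (0.49). The path goes on beyond the point at 51% of that stretch: the energy there is still 53.5 kcal/mol above the minimum at the product end of the path. The step as a whole comes with a reaction energy of -35.3 kcal/mol in electronic energy between the minima at the two ends of the path at B3LYP-D3(BJ)/def2-SVP in the gas phase.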